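Where on the path from open chain to ring does the transition state lie? The reaction as drawn is `C[C:1](=[CH2:7])[C:9](c1ccc(Br)cc1)=[N+:2]=[N-:6]>>C[C:1]1=[C:9](c2ccc(Br)cc2)[N:2]=[N:6][CH2:7]1`. The step drawn here, read from left to right, is a 1,5-electrocyclisation of a vinyldiazo compound to a 3H-pyrazole. The reactant is an unbranched chain of five heavy atoms, C7, C1, C9, N2 and N6, with a methyl group on C1 and a bromophenyl group on C9. The diazo unit carries a formal positive charge on N2 and a formal negative charge on N6, while C7 is the methylene end of the carbon-carbon double bond. The product is a five-membered ring of three carbons and two nitrogens. Only one bond forms, C7-N6, and the ring closes with it; nothing breaks in the drawing. The double bond moves: C1-C9 rises to a double bond and C7-C1 drops to a single bond, as does C9-N2. N2-N6 is drawn double on both sides of the arrow, so the drawing alone is silent on it.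

How long is C7-N6 at the transition state, how far has it come, and what has happened along the chain? By bond order is meant the Wiberg bond order in the IAO basis, by charge the IAO charge, at B3LYP-D3(BJ)/def2-SVP. The optimised transition state carries a C7-N6 distance of 2.21 Å at the transition state, and the closed ring has a C7-N6 distance of 1.46 Å at the product end of the path. The new bond stands at a bond order of 0.41 for C7-N6 at the transition state, and C7-N6 has covered 38% of the way to its product bond order. Along the chain the structure shows a bond order of 1.33 for C1-C9, a bond order of 1.46 for C7-C1 and a bond order of 2.12 for N2-N6. This is an early transition state. Along the path the bonds change in one stage.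

What happens to the charges on the two atoms that meet? The terminal nitrogen carries -0.12 e on N6 at the reactant end of the path and -0.08 e on N6 at the transition state. The methylene carbon carries -0.32 e on C7 at the reactant end of the path and -0.34 e on C7 at the transition state.

What does the ring closure cost, and where does it end? The level is ωB97M-V/def2-TZVP//B3LYP-D3(BJ)/def2-SVP in the gas phase and the energies are given in electronic energy, unless something else is named; a barrier is counted from the reactant at its lowest located minimum. The calculation gives a 24.8 kcal/mol barrier above the reactant at its lowest located minimum, in electronic energy at ωB97M-V/def2-TZVP//B3LYP-D3(BJ)/def2-SVP in the gas phase. The step closes with a reaction energy between the reactant and the product, each at its lowest located minimum, in electronic energy at ωB97M-V/def2-TZVP//B3LYP-D3(BJ)/def2-SVP in the gas phase that comes to -16.6 kcal/mol.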